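Student: When somebody quotes "the barrier" for this cycloaddition, which number do they mean?

Begin with the drawn molecules, `[N-:5]=[N+:4]=[CH:7]c1ccccc1` and `C/[CH:9]=[CH:3]/C=O`. In the diazo compound, C7 bears a phenyl ring and a hydrogen and is joined to N4, which is joined to the terminal N5. In the enal, C3 bears the formyl group and C9 bears a methyl group. The new bonds are C7-C3 and N5-C9, and the product `C[C@@H]1N=N[C@@H](c2ccccc2)[C@H]1C=O` has phenyl, formyl and methyl on three neighbouring ring carbons. At the saddle point the reacting atoms make a ring of five atoms, with the enal s-trans.

From the structures alone, the forecaster reasoned that C7 is the nucleophilic end of the diazo unit and that C9 is the enal's best electrophilic site. It reasoned that this path pairs C7 with C3, so the strongest donor site would meet the weaker acceptor site. The forecaster thought that the neighbouring phenyl and formyl groups, the methyl group on C9 and the lost phenyl conjugation would each add to the cost. For the reaction energy, the forecaster argued that two pi bonds are traded for two sigma bonds and that an azo linkage should be more stable than a diazo group. It expected the lost conjugation to trim the release somewhat.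

Now a convention is needed: what follows is electronic energy at ωB97M-V/def2-TZVP on geometries from B3LYP-D3(BJ)/def2-SVP in the gas phase wherever nothing else is named, with each barrier counted from the separated molecules. For this saddle point the calculation finds a barrier of 14.4 kcal/mol in electronic energy above the separated molecules at ωB97M-V/def2-TZVP//B3LYP-D3(BJ)/def2-SVP in the gas phase. On that number, the blind forecast of 14.5 kcal/mol for the barrier in electronic energy above the separated molecules at ωB97M-V/def2-TZVP//B3LYP-D3(BJ)/def2-SVP in the gas phase was 0.1 kcal/mol too high, which counts as a hit. The product side comes out with a -31.6 kcal/mol reaction energy in electronic energy between the separate, relaxed molecules of the two sides at ωB97M-V/def2-TZVP//B3LYP-D3(BJ)/def2-SVP in the gas phase. The blind forecast of -37.0 kcal/mol for the reaction energy in electronic energy between the separate, relaxed molecules of the two sides at ωB97M-V/def2-TZVP//B3LYP-D3(BJ)/def2-SVP in the gas phase was 5.4 kcal/mol too low.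

The same geometries can be evaluated with other functionals: on the geometries optimised at B3LYP-D3(BJ)/def2-SVP, the saddle point's and those of the minima on both sides, the barrier in electronic energy above the separated molecules in the gas phase comes to 10.6 kcal/mol at B3LYP-D3(BJ)/def2-SVP, 16.4 kcal/mol at M06-2X/def2-TZVP, 12.1 kcal/mol at PBE0-D3(BJ)/def2-TZVP and 14.4 kcal/mol at ωB97M-V/def2-TZVP. Seen from the geometry's own level, going from B3LYP-D3(BJ)/def2-SVP to M06-2X/def2-TZVP//B3LYP-D3(BJ)/def2-SVP, in electronic energy in the gas phase, raises the barrier, counted from the separated molecules, by 5.8 kcal/mol. Likewise, going from B3LYP-D3(BJ)/def2-SVP to PBE0-D3(BJ)/def2-TZVP//B3LYP-D3(BJ)/def2-SVP, in electronic energy in the gas phase, raises the barrier, counted from the separated molecules, by 1.5 kcal/mol. The medium remains. For toluene, going from the gas phase to a conductor-like polarizable continuum model of toluene at B3LYP-D3(BJ)/def2-SVP, in electronic energy, moves the barrier, counted from the separated molecules, by 0.4 kcal/mol, which counts as about the same. For acetonitrile, going from the gas phase to a conductor-like polarizable continuum model of acetonitrile at B3LYP-D3(BJ)/def2-SVP, in electronic energy, moves the barrier, counted from the separated molecules, by 0.7 kcal/mol, which counts as about the same.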